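The forecaster could see the drawing and nothing else: the two structures, the bonds that change, the level of theory, the medium and the question. It saw no number from any calculation. The drawing is this: `Cl[C:9]#[N+:3][N-:1]c1ccccc1.CS(=O)(=O)[C:4](C)=[CH2:5]>>CS(=O)(=O)[C@@:4]1(C)[N:1](c2ccccc2)[N:3]=[C:9](Cl)[CH2:5]1`. The step drawn here, read from left to right, is a 1,3-dipolar cycloaddition of a nitrile imine to an alkene. Partner A is `Cl[C:9]#[N+:3][N-:1]c1ccccc1`, which bears N1, N3 and C9, and partner B is `[CH2:5]=[C:4](C)S(C)(=O)=O`, which bears C4 and C5.

Read it the way you read any scheme before setting up a reaction. In partner A, C9 carries the chlorine and is drawn with a triple bond to N3, which has a formal plus charge. N3 is joined to N1, which has a formal minus charge and carries the phenyl ring. In partner B, C5 is a bare methylene end, and C4 at the other end of the double bond carries a methyl group and a methylsulfonyl group. The product is a five-membered ring with two neighbouring nitrogens. Its ring runs from C4 through N1, N3, C9 and C5 and back to C4. Two bonds form, C9-C5 and N1-C4, while C5-C4 drops to a single bond and C9-N3 drops from a triple to a double bond. Count the atoms and nothing is lost: every atom of both partners stands in the product. The chlorine stays on C9, the phenyl ring stays on N1, and C5 keeps its two hydrogens as the ring methylene. C4 ends up carrying the methyl group, the sulfonyl group, N1 and C5.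

From that drawing the forecaster reasoned that the sulfonyl group would pull electron density out of the alkene and lower its acceptor orbital. The forecaster expected the nitrile imine to attack that orbital, and it expected the barrier to stay low on that account. The forecaster judged both partners to be reactive, and it concluded that the climb from the separated molecules should be low. The forecaster argued that a low barrier on a strongly exothermic ring closure would mean an early transition state. Both new bonds should then stand short of their final lengths at that point. The forecaster reasoned that C4 should be the harder end to reach because it carries the methyl and the sulfonyl group. The distance N1-C4 would therefore stay long, and C9-C5 would be the shorter of the two.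

Now the calculation. The path has a single stage. The transition state has a single imaginary frequency of 215i cm-1. Looking at what moves in that mode, C9-C5 makes up 86% of the stretching of the two forming bonds in the imaginary mode, and N1-C4 makes up 14% of the stretching of the two forming bonds in the imaginary mode.

Next, the height of the climb. The setting, unless another is named: electronic energy, ωB97M-V/def2-TZVP//B3LYP-D3(BJ)/def2-SVP, the gas phase, with a barrier measured from the separated molecules. The opening number is a 5.7 kcal/mol barrier in electronic energy above the complex of the two partners at ωB97M-V/def2-TZVP//B3LYP-D3(BJ)/def2-SVP in the gas phase. Next comes a -0.1 kcal/mol barrier in electronic energy above the separated molecules at ωB97M-V/def2-TZVP//B3LYP-D3(BJ)/def2-SVP in the gas phase. The blind forecast of 11.0 kcal/mol for the barrier in electronic energy above the separated molecules at ωB97M-V/def2-TZVP//B3LYP-D3(BJ)/def2-SVP in the gas phase lies 11.1 kcal/mol over the calculated value. The separated molecules first bind to a complex that lies 5.8 kcal/mol below them; the saddle point lies above that complex and below the separated molecules: hence the minus sign. For the step as a whole the calculation arrives at a -75.8 kcal/mol reaction energy in electronic energy between the separate, relaxed molecules of the two sides at ωB97M-V/def2-TZVP//B3LYP-D3(BJ)/def2-SVP in the gas phase.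

Now the two new bonds themselves. For the carbon-carbon bond the optimised structures have C9-C5 at 1.50 Å at the product end of the path and C9-C5 at 2.24 Å at the transition state. The forecast of 2.15 Å for C9-C5 is 0.09 Å shorter than the calculated value and counts as a hit. The carbon-nitrogen bond comes with N1-C4 at 1.47 Å at the product end of the path and N1-C4 at 2.70 Å at the transition state. The forecast of 2.50 Å for N1-C4 is 0.20 Å shorter than the calculated value.

By bond order is meant the Wiberg bond order in the IAO basis, by charge the IAO charge, at B3LYP-D3(BJ)/def2-SVP. How far have the bonds come by the transition state? The bond order of C9-C5 at the transition state, 0.26, is larger than that of N1-C4, 0.12. C9-C5 stands at 25% of its change in bond order at the transition state, and N1-C4 stands at 12% of its change in bond order. Within the partners the calculation has a bond order of 1.67 for C5-C4 and a bond order of 1.47 for N3-N1. Along the path N1-C4 lags behind C9-C5. The two forming bonds have made 18% of their change in bond order on average at the transition state, with a synchronicity of 0.64 at the transition state. The blind forecast that the transition state would be early holds: the transition state is early.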